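At the saddle point of the step `C[C@@H:6]1[CH:2]=[C:1](C2CCC2)[O:8]1>>C/[CH:6]=[CH:2]/[C:1](C1CCC1)=[O:8]`, how far has the ring bond O8-C6 come apart, and what does reaching that point cost?

The step drawn here, read from left to right, is a four-electron ring opening of a 2H-oxete.

The reactant holds a four-membered ring with one oxygen atom in it. Going round that ring, O8 is bonded to C1 and C6, and C1 is joined to C2 by a double bond. C1 carries the cyclobutyl group, and C6 carries the methyl group and one hydrogen. One bond breaks: O8-C6. O8-C1 rises to a double bond, C2-C6 rises to a double bond, and C1-C2 drops to a single bond. Neither the methyl group nor the cyclobutyl group has a bond on that list.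

This leaves several questions. How long is O8-C6 at the saddle point? How far have the four bonds moved there? Which end of the parting bond carries negative charge? Does anything lie between the two ends of the path?

The optimised structures place O8-C6 at 1.48 Å at the reactant end of the path and O8-C6 at 1.97 Å at the transition state. The bond orders are of Wiberg's kind, in the IAO basis and the charges are IAO charges, at B3LYP-D3(BJ)/def2-SVP. For the breaking bond the calculation has O8-C6 with a bond order of 0.52 at the transition state, and O8-C6 stands at 46% of its change in bond order. The remaining three bonds stand at O8-C1 with a bond order of 1.34, C2-C6 with a bond order of 1.25 and C1-C2 with a bond order of 1.48.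

For the oxygen end of the parting bond, the calculation has O8 with a charge of -0.39 e at the reactant end of the path and O8 with a charge of -0.46 e at the transition state. The carbon end has C6 with a charge of 0.13 e at the reactant end of the path and C6 with a charge of 0.11 e at the transition state.

As for the shape of the path, the saddle point is central, and the path runs in one stage.

What remains is the cost. The level is ωB97M-V/def2-TZVP//B3LYP-D3(BJ)/def2-SVP in the gas phase and the energies are given in free energy (low modes after Grimme, 1 atm), unless something else is named; a barrier is counted from the minimum at the reactant end of the path. Reaching the saddle point from `C[C@@H]1C=C(C2CCC2)O1` takes a barrier of 23.9 kcal/mol in free energy (low modes after Grimme, 1 atm) above the minimum at the reactant end of the path at ωB97M-V/def2-TZVP//B3LYP-D3(BJ)/def2-SVP in the gas phase. The product `C/C=C/C(=O)C1CCC1` ends the step, with a -23.9 kcal/mol reaction energy in free energy (low modes after Grimme, 1 atm) between the minima at the two ends of the path at ωB97M-V/def2-TZVP//B3LYP-D3(BJ)/def2-SVP in the gas phase.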